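`N[c:2]1[n:9][nH][c:1](N)[c:7]1N`

An amino group sits on each of C1, C2 and C7 in `N[c:2]1[n:9][nH][c:1](N)[c:7]1N>>N[C:2]1=[C:7](N)[C@:1]2(N)N[N:9]12`, and N9, which bears no hydrogen, stands between C2 and the ring nitrogen that does.

What changes in this step is this: a carbon-nitrogen bond forms, an aromatic carbon-carbon bond becomes a double bond, an aromatic carbon-carbon bond becomes a single bond, two aromatic carbon-nitrogen bonds become single bonds and an aromatic nitrogen-nitrogen bond becomes a single bond; the class of this step holds steps that start from one molecule, taken from two public data sets and computed anew, that share one pattern of such changes with it. Membership goes by the changing bonds and by which of them share an atom, not by what else the molecule bears; the largest member has 10 non-hydrogen atoms.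

What is the starting molecule? It is a pyrazole, a five-membered aromatic ring that runs C2, N9, the hydrogen-bearing nitrogen, C1, C7 and back to C2. C7 stands between the two other amino-bearing carbons, and C1 is the carbon bonded to the hydrogen-bearing nitrogen.

Which bonds change? C1 and N9 are both bonded to the hydrogen-bearing nitrogen, and between these two atoms a new bond, C1-N9, forms. C1-C7 drops to a single bond. C2-C7 rises to a double bond. C2-N9 drops to a single bond.

What is new in the product? A four-membered ring of C1, C7, C2 and N9 shares the C1-N9 bond with a three-membered ring of C1, N9 and the hydrogen-bearing nitrogen. C1 now bears its amino group and three ring bonds, all single, and is a stereocentre as drawn. N9 bears three single ring bonds. C2 and C7 each bear an amino group on the new double bond.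

B3LYP-D3(BJ)/def2-SVP, gas phase, for energies, geometries and harmonic frequencies alike; in this class one molecule passes through the saddle point, and both barriers count from the minimum at the reactant end of the path. Zero-point energy is what a molecule's vibrations keep at absolute zero; a barrier takes in its change from starting point to saddle point. In electronic energy the barrier is 83.7 kcal/mol, with zero-point energy 81.7 kcal/mol: this step's correction comes to -2.0 kcal/mol. 54 steps of the class are counted: their median correction is -2.9 kcal/mol, and four of five run from -3.4 kcal/mol to -2.2 kcal/mol; this step's correction lies over that range. A margin of 0.7 kcal/mol around the electronic barrier less 2.9 kcal/mol took in at least four in five of these steps: keep it for a further step. For this step the median correction gives 80.8 kcal/mol, the computed barrier 81.7 kcal/mol: a gap of 0.9 kcal/mol, outside the margin.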